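Look first at what sits on the reacting atoms. The diene `[CH2:9]=[CH:2][C:3](=[CH2:4])C` carries a methyl group on C3, and its two methylene ends are C9 and C4. In the partner `O=C1C=CC(=O)[C:5](F)=[CH:6]1` the carbons C5 and C6 each stand next to a carbonyl group of the ring, and C5 bears a fluorine atom. What has to happen? C9-C5 forms and C4-C6 forms, which closes a new ring. C2-C3 rises to a double bond, while C9-C2, C3-C4 and C5-C6 each drop to a single bond. The reacting atoms form a ring of six at the saddle point, and the approach is exo.

How high would you put the climb from the drawings alone? The forecaster reasoned that two carbonyl groups and a fluorine should leave the C5-C6 double bond poor in electrons. It expected the methylated diene to add to it readily, with the fluorine on C5 expected to add some cost. For the reaction energy the forecaster reasoned that two pi bonds would be traded for two sigma bonds. It expected the quaternary fluorinated carbon and the lost conjugation of the quinone to trim that release.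

Now you need a convention: energies are given in electronic energy at ωB97M-V/def2-TZVP//B3LYP-D3(BJ)/def2-SVP in the gas phase, unless something else is named, and a barrier is counted from the separated molecules. For this saddle point the calculation finds a barrier of 17.7 kcal/mol in electronic energy above the separated molecules at ωB97M-V/def2-TZVP//B3LYP-D3(BJ)/def2-SVP in the gas phase. On the height of the climb, the blind forecast of 14.0 kcal/mol for the barrier in electronic energy above the separated molecules at ωB97M-V/def2-TZVP//B3LYP-D3(BJ)/def2-SVP in the gas phase lies 3.7 kcal/mol under the calculated value. The blind forecast of -30.0 kcal/mol for the reaction energy in electronic energy between the separate, relaxed molecules of the two sides at ωB97M-V/def2-TZVP//B3LYP-D3(BJ)/def2-SVP in the gas phase lies 17.1 kcal/mol over the calculated value.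

From where else can you count? The two partners form a complex on their way in, and from that zero the same saddle point stands at a barrier of 21.2 kcal/mol in electronic energy above the complex of the two partners at ωB97M-V/def2-TZVP//B3LYP-D3(BJ)/def2-SVP in the gas phase.

What do other levels make of the same geometries? Side by side, with the saddle point and the minima on both sides kept as optimised at B3LYP-D3(BJ)/def2-SVP, the barrier in electronic energy above the separated molecules in the gas phase comes to 11.2 kcal/mol at B3LYP-D3(BJ)/def2-SVP, 14.2 kcal/mol at M06-2X/6-31G(d), 11.9 kcal/mol at PBE0-D3(BJ)/def2-TZVP, 19.1 kcal/mol at ωB97X-D/def2-TZVP and 17.7 kcal/mol at ωB97M-V/def2-TZVP. Against the geometry's own level, in electronic energy in the gas phase, the change from B3LYP-D3(BJ)/def2-SVP to ωB97X-D/def2-TZVP//B3LYP-D3(BJ)/def2-SVP raises the barrier, counted from the separated molecules, by 7.9 kcal/mol. Next, in electronic energy in the gas phase, the change from B3LYP-D3(BJ)/def2-SVP to M06-2X/6-31G(d)//B3LYP-D3(BJ)/def2-SVP raises the barrier, counted from the separated molecules, by 3.0 kcal/mol.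

And a surrounding medium? For acetonitrile, going from the gas phase to the SMD (solvation model based on density) continuum model of acetonitrile at B3LYP-D3(BJ)/def2-SVP, in electronic energy, lowers the barrier, counted from the separated molecules, by 1.1 kcal/mol. For toluene, going from the gas phase to the SMD (solvation model based on density) continuum model of toluene at B3LYP-D3(BJ)/def2-SVP, in electronic energy, moves the barrier, counted from the separated molecules, by 0.1 kcal/mol, which counts as about the same.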